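The question: what happens, bond by bond, in the step `O=c1o[cH:8][cH:5][cH:1][c:7]1C(F)(F)F.C1CC1[C:4]#[CH:2]>>O=C1O[C@@H:8]2[CH:5]=[CH:1][C@@:7]1(C(F)(F)F)[C:4](C1CC1)=[CH:2]2`, and how high is its barrier?

In the pyrone, C7 carries the trifluoromethyl group and stands next to the ring carbonyl carbon, while C8 is bonded to the ring oxygen and carries a hydrogen. The ring atoms C7, C1, C5 and C8 run in a chain, and the ring ester links C7 to C8 on the other side. In the alkyne, C4 carries the cyclopropyl group and C2 is the terminal carbon. As drawn, from left to right, this step is a Diels-Alder reaction of a 2-pyrone with an alkyne. Two bonds form, C7-C4 and C8-C2, and in the drawn structure on the right the ester group bridges C7 and C8.

The forecaster reasoned that neither a zwitterion nor a diradical would be stabilised enough by these groups to survive, so it expected a path in one stage. C8 was expected to be the more electrophilic terminus of the pyrone, with the ester and trifluoromethyl groups drawing electrons from the ring. The cyclopropyl group on C4 should donate into the triple bond and build electron density at C2. The forecaster reasoned that C8-C2 would lead; C7-C4 should follow, with the groups on C7 and C4 expected to slow their approach. The forecaster reasoned that an alkyne would be a sluggish partner and that the pyrone would have to give up its ring stabilisation before the new bonds were well developed. It expected a transition state of central character, with bond formation and the loss of ring stabilisation going together.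

Now the calculation. In what follows, energies are given in electronic energy at B3LYP-D3(BJ)/def2-SVP in the gas phase, unless something else is named, and a barrier is counted from the complex of the two partners. Bond orders are Wiberg bond orders in the IAO basis.

Where does the transition state lie? The transition state comes at 26% of the stretch of the path in which the bonds change. The climb to it comes out as a barrier of 29.1 kcal/mol in electronic energy above the complex of the two partners at ωB97M-V/def2-TZVP//B3LYP-D3(BJ)/def2-SVP in the gas phase. The path's own figure is a barrier of 23.8 kcal/mol in electronic energy above the complex of the two partners at B3LYP-D3(BJ)/def2-SVP in the gas phase. The blind forecast of 23.0 kcal/mol for the barrier in electronic energy above the complex of the two partners at B3LYP-D3(BJ)/def2-SVP in the gas phase lies 0.8 kcal/mol under the calculated value and counts as a hit. On its position, the blind forecast that the transition state would be central does not hold: judged by how far the bond changes have come at the transition state, 35% on average (under 40% early, over 60% late), the transition state is early; the per cent of the stretch says where it lies on the way, which is another measure.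

Do the two new bonds change together or one after the other? The blind forecast that C8-C2 would change before C7-C4 along the path holds: along the path C7-C4 lags behind C8-C2. C8-C2 reaches half of its change at 25% of the stretch of the path in which the bonds change, and C7-C4 reaches half of its change at 64% of that stretch. For the shape of the path, the blind forecast that the path would run in one stage holds: along the path the bonds change in one stage.

The pair to watch next is C7 and C4: at 51% of the stretch of the path in which the bonds change the electronic energy at B3LYP-D3(BJ)/def2-SVP in the gas phase is 18.9 kcal/mol above the complex of the two partners, with C7-C4 at 2.56 Å (bond order 0.34), C8-C2 at 1.59 Å (0.86). Staying with C7-C4 and C8-C2, at 97% of that stretch the energy is -10.1 kcal/mol, with C7-C4 at 1.75 Å (bond order 0.84), C8-C2 at 1.53 Å (0.98).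

The point at 97% of that stretch is not the path's end: its energy stands 19.0 kcal/mol above the minimum at the product end of the path. The step as a whole has a -29.1 kcal/mol reaction energy in electronic energy between the minima at the two ends of the path at B3LYP-D3(BJ)/def2-SVP in the gas phase.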